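Start with what sits where. The azide `N#CC[N:5]=[N+:4]=[N-:6]` has three nitrogens in a row: N5 carries the cyanomethyl arm, N4 is the middle atom with the formal plus charge, and N6 is the bare terminal atom with the formal minus charge. The arm is a methylene carrying a cyano group, so this partner holds a cyano group too, set off from N5 by that methylene. The alkyne `C[C:2]#[C:8]C#N` has two unlike ends: C2 carries a methyl group and C8 carries a cyano group. Neither alkyne carbon bears a hydrogen.

C2 and C8 differ, and N5 and N6 differ, so the partners can meet in two ways. Each new bond joins an end nitrogen of the azide to an alkyne carbon, while N4 stays in the middle and takes no new bond to carbon. Both ways end in a ring of five atoms, three nitrogens and two carbons, with the cyanomethyl arm on a ring nitrogen.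

In the first way, `N#CC[N:5]=[N+:4]=[N-:6].C[C:2]#[C:8]C#N>>C[c:2]1[n:5](CC#N)[n:4][n:6][c:8]1C#N`, N5-C2 forms and N6-C8 forms, giving `C[c:2]1[c:8](C#N)[n:6][n:4][n:5]1CC#N`. This is the cyano-bearing carbon at terminal nitrogen path: C8 is bonded to N6 in the ring. In the second way, `N#CC[N:5]=[N+:4]=[N-:6].C[C:2]#[C:8]C#N>>C[c:2]1[n:6][n:4][n:5](CC#N)[c:8]1C#N`, N5-C8 forms and N6-C2 forms, giving `Cc1nnn(CC#N)c1C#N`. This is the cyano-bearing carbon at substituted nitrogen path, with the cyano group on the ring carbon beside the nitrogen that holds the arm. Two questions to carry forward: which pairing has the lower barrier, and by how much?

The forecaster reasoned that the cyano group would pull electron density out of the triple bond. It expected the filled orbital of the azide and the empty orbital of the alkyne to be the controlling pair. It mistakenly thought that the filled orbital would be concentrated on N6, though in an azide that orbital is larger on the substituted nitrogen, N5. On that mistaken view, the cyanomethyl arm was thought to deaden N5 further. The forecaster expected the empty orbital to have its larger lobe on C2, the carbon remote from the cyano group. Having placed the filled orbital on N6, it reasoned that the best orbital match would pair N6 with C2 and N5 with C8. The forecaster judged that the slim cyano group would cost little beside the cyanomethyl arm. The forecaster expected that the cyano-bearing carbon at substituted nitrogen path would have the lower barrier. The forecaster reasoned that the two paths would differ in orientation alone, and it guessed a size for the gap from that.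

The level is ωB97M-V/def2-TZVP//B3LYP-D3(BJ)/def2-SVP in the gas phase and the energies are given in electronic energy, unless something else is named; a barrier is counted from the separated molecules. On the two barriers, the blind forecast that the cyano-bearing carbon at substituted nitrogen path would have the lower barrier holds: the barrier in electronic energy above the separated molecules at ωB97M-V/def2-TZVP//B3LYP-D3(BJ)/def2-SVP in the gas phase on the cyano-bearing carbon at terminal nitrogen path, 20.4 kcal/mol, is higher than that on the cyano-bearing carbon at substituted nitrogen path, 18.9 kcal/mol. The blind forecast of 1.5 kcal/mol for the gap by which the cyano-bearing carbon at substituted nitrogen path would lie below the other, both barriers taken in electronic energy above the separated molecules at ωB97M-V/def2-TZVP//B3LYP-D3(BJ)/def2-SVP in the gas phase, came out exactly right, which counts as a hit.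

Now the saddle points. Take the cyano-bearing carbon at terminal nitrogen path first: at its transition state the reacting atoms form a ring of five atoms. Bond orders are Wiberg bond orders in the IAO basis, at B3LYP-D3(BJ)/def2-SVP. This saddle point has lengths of 2.12 Å for N5-C2 and 2.26 Å for N6-C8 at the transition state of the cyano-bearing carbon at terminal nitrogen path. Going by progress, N5-C2 and N6-C8 are about equally far along at the transition state of the cyano-bearing carbon at terminal nitrogen path.

The other orientation pairs the atoms the opposite way, N6 with C2 and N5 with C8. Here N6-C2 at the transition state of the cyano-bearing carbon at substituted nitrogen path, 2.12 Å, is shorter than N5-C8, 2.20 Å, and N6-C2 and N5-C8 are about equally far along at the transition state of the cyano-bearing carbon at substituted nitrogen path.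

Side by side, the barrier in electronic energy above the separated molecules at ωB97M-V/def2-TZVP//B3LYP-D3(BJ)/def2-SVP in the gas phase of the cyano-bearing carbon at terminal nitrogen path lies 1.5 kcal/mol above that of the cyano-bearing carbon at substituted nitrogen path. The cyano-bearing carbon at substituted nitrogen path is favoured over the cyano-bearing carbon at terminal nitrogen path, of the paths computed.

How far along are the two saddle points? The transition state is early in both paths, and the two paths are about the same in the mean share of their change in bond order that the two forming bonds have made and the synchronicity, all at the transition state.

Then the products, `Cc1c(C#N)nnn1CC#N` and `Cc1nnn(CC#N)c1C#N`: the reaction energy in electronic energy between the separate, relaxed molecules of the two sides at ωB97M-V/def2-TZVP//B3LYP-D3(BJ)/def2-SVP in the gas phase on the cyano-bearing carbon at terminal nitrogen path, -71.9 kcal/mol, is lower than that on the cyano-bearing carbon at substituted nitrogen path, -69.3 kcal/mol.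

One last comparison of the two barriers: the barrier in electronic energy above the separated molecules at B3LYP-D3(BJ)/def2-SVP in the gas phase on the cyano-bearing carbon at substituted nitrogen path, 13.8 kcal/mol, is lower than that on the cyano-bearing carbon at terminal nitrogen path, 15.6 kcal/mol.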